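Which bonds change when this sulfur ring opens, and what is attached to the atoms that take part?

Start from the groups on those atoms, reading them off the reaction as drawn: `COC(=O)c1ccc([C:6]2=[CH:7][CH2:4][S:1][CH:2]=[CH:3]2)cc1>>COC(=O)c1ccc(/[C:6]([CH:7]=[CH2:4])=[CH:3]/[CH:2]=[S:1])cc1`.

On the left, C6 carries a benzene ring, and para to that attachment the benzene ring bears a methyl ester group. C7, the ring neighbour of C6, bears one hydrogen. C4 is a methylene group lying between C7 and S1. S1 carries nothing beyond its two ring neighbours, C4 and C2. C2 and C3 bear one hydrogen each. The ring counts six atoms, sulfur and five carbons, and its two double bonds are C7-C6 and C3-C2.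

As drawn, from left to right, this step is a six-electron ring opening of a 2H-thiopyran, in which the bond from sulfur to the saturated ring carbon breaks, to an open-chain thiocarbonyl compound with a cis middle double bond.

Now take the bonds one at a time. S1-C4 is gone on the right. The drawing joins no pair of atoms that were apart on the left: every other bond in question links atoms that were already neighbours in the ring. S1-C2 rises to a double bond. C3-C2 drops to a single bond. C6-C3 rises to a double bond. C7-C6 drops to a single bond. C4-C7 rises to a double bond.

The product is an open chain with a branch at C6. That carbon carries the benzene ring, a vinyl arm made of C7 and C4, and a second arm running through C3 and C2 to sulfur. S1 now has C2 as its single neighbour, and C4 is a methylene end whose only heavy-atom partner is C7.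

All energies are electronic energies in the gas phase; a reaction energy is the difference between the reactant and the product, each at its lowest located minimum; the geometries come from B3LYP-D3(BJ)/def2-SVP and stay the same at both levels. For this step the calculation gives a reaction energy of 14.7 kcal/mol at B3LYP-D3(BJ)/def2-SVP and of 19.8 kcal/mol at ωB97M-V/def2-TZVP; the shift is +5.1 kcal/mol. In this class, with 290 steps counted, the shift has a median of +5.6 kcal/mol, eight of ten from +3.8 kcal/mol to +7.0 kcal/mol; this step is among those counted and lies inside that span. On a further step of the class, the estimate of the reaction energy at ωB97M-V/def2-TZVP is the value at B3LYP-D3(BJ)/def2-SVP plus 5.6 kcal/mol, allowing 1.8 kcal/mol, as far as that span reaches from the median; what the margin covers is the shift's spread among the counted steps, not the error of either level. This step by the rule: 14.7 kcal/mol plus 5.6 kcal/mol comes to 20.3 kcal/mol; the value computed at ωB97M-V/def2-TZVP is 19.8 kcal/mol; the difference, 0.5 kcal/mol, is inside the margin.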